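Let us put the step on the board and read it from left to right: `CC[N+:1](=[CH2:4])[O-:2].CC[C:5](C)=[CH2:8]>>CC[N:1]1[CH2:4][CH2:8][C@:5](C)(CC)[O:2]1`. The forecaster thought that the substitution on the alkene would decide how the two ends meet. As drawn, from left to right, this step is a 1,3-dipolar cycloaddition of a nitrone to an alkene. Partner A is `[CH2:4]=[N+:1]([O-:2])CC`, which bears N1, O2 and C4, and partner B is `[CH2:8]=[C:5](C)CC`, which bears C5 and C8.

We read the drawing slowly. C4 is the methylene carbon on N1, which also bears O2 and an ethyl group. C8 is the bare methylene end of partner B, and C5 carries a methyl group and an ethyl group. C4-C8 and O2-C5 are the two bonds that form, and they close a five-membered ring of N1, C4, C8, C5 and O2. C4-N1 and C8-C5 drop to single bonds.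

The forecaster reasoned that C4 would approach the bare end C8 without hindrance, and it expected the C4-C8 contact to be the shorter one. It reasoned that O2 would reach the substituted carbon C5 late, and it expected the O2-C5 distance to stay long. The forecaster judged that the geometry would be clearly uneven, and it concluded that the transition state would still be central. It argued that much of the new bonding would be in place while the double bonds were only partly broken. For the barrier, the forecaster argued that the alkene would bring no activating group to lower the frontier gap. It expected a large entropy cost for uniting two molecules into one tight cyclic transition state, and it concluded that these would fix the height of the climb.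

Now we turn to the calculation and ask what kind of point we are standing on. The saddle point has a single imaginary frequency of 397i cm-1, and the path has a single stage.

We begin with the two distances, taking the methylene end of partner B to start with. There the optimised structure has a C4-C8 distance of 2.18 Å at the transition state. The forecast of 2.20 Å for C4-C8 turned out 0.02 Å too long, which counts as a hit. At the substituted carbon the calculation shows an O2-C5 distance of 2.20 Å. The forecast of 2.45 Å for O2-C5 turned out 0.25 Å too long. To give these distances a scale, the closed ring on the board has a C4-C8 distance of 1.54 Å at the product end of the path and an O2-C5 distance of 1.46 Å.

We can ask the same thing in terms of electrons: how far have the bonds come? The bond orders are of Wiberg's kind, in the IAO basis and the charges are IAO charges, at B3LYP-D3(BJ)/def2-SVP. In the new bonds we find a C4-C8 bond order of 0.39 at the transition state and an O2-C5 bond order of 0.29. The bonds inside the partners stand at a C4-N1 bond order of 1.38, a C8-C5 bond order of 1.52 and an N1-O2 bond order of 1.21. Expressed as progress, C4-C8 has covered 39% of the way to its product bond order, and O2-C5 has covered 32% of the way to its product bond order. For the pair, the two forming bonds have made 36% of their change in bond order on average, with a synchronicity of 0.89 at the transition state. The blind forecast that the transition state would be central does not hold: the transition state is early.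

Next we look at what moves between the partners. Partner A has taken up 0.03 e of charge at the transition state, and partner B has given up 0.03 e of charge at the transition state.

Energies come in now, so we fix the convention on the board: unless something else is named, barriers are counted from the separated molecules and given in free energy (low modes after Grimme, 1 atm), in the gas phase, at ωB97M-V/def2-TZVP//B3LYP-D3(BJ)/def2-SVP. We start from the frontier orbitals of the two partners, where the gap from the HOMO of partner B to the LUMO of partner A at B3LYP-D3(BJ)/def2-SVP, 6.1 eV, is smaller than the gap from the HOMO of partner A to the LUMO of partner B at B3LYP-D3(BJ)/def2-SVP, 6.5 eV. Then comes the price of bending each partner into its saddle-point shape, where the electronic distortion energy of partner B at B3LYP-D3(BJ)/def2-SVP in the gas phase, 8.7 kcal/mol, is smaller than that of partner A, 15.3 kcal/mol. For the balance of the saddle point, the 15.3 kcal/mol of electronic energy to distort partner A, the 8.7 kcal/mol of electronic energy to distort partner B and the electronic interaction energy of -15.8 kcal/mol between them add up to the barrier of 8.2 kcal/mol in electronic energy above the separated molecules at B3LYP-D3(BJ)/def2-SVP in the gas phase. Over the whole step we reach a -17.8 kcal/mol reaction energy at ωB97M-V/def2-TZVP//B3LYP-D3(BJ)/def2-SVP in the gas phase, in free energy (low modes after Grimme, 1 atm), between the separate, relaxed molecules of the two sides. The climb to the saddle point comes out as a 28.0 kcal/mol barrier at ωB97M-V/def2-TZVP//B3LYP-D3(BJ)/def2-SVP in the gas phase, in free energy (low modes after Grimme, 1 atm), above the separated molecules. The blind forecast of 27.0 kcal/mol for the barrier in free energy (low modes after Grimme, 1 atm) above the separated molecules at ωB97M-V/def2-TZVP//B3LYP-D3(BJ)/def2-SVP in the gas phase turned out 1.0 kcal/mol too low, which counts as a hit.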